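Before trusting any barrier, look at what is drawn. In `[H]/N=C(C)/[C:1](C)=[N:2]/[H]` the carbon C1 bears a methyl group, is doubly bonded to the nitrogen N2, and is joined to a second imine carbon that carries its own methyl group. In `[NH2:7][CH:6]=[CH2:5]` the methylene end C5 is doubly bonded to C6, and C6 carries the amino nitrogen N7, which holds the hydrogen H7.

What must happen to reach `[H]/N=C(\C)[C:1](C)([NH2:2])[CH2:5]/[CH:6]=[N:7]/[H]`? C1-C5 forms, N2-H7 forms, and N7-H7 breaks. C1-N2 drops to a single bond, C6-C5 drops to a single bond, and N7-C6 rises to a double bond. The second imine group of the first molecule appears in the product as it was drawn at the start. At the saddle point the reacting atoms form a ring of six atoms: C1, N2, H7, N7, C6 and C5.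

The structures say which bonds change; they are silent on the height of the climb. Two things have to be known. How high is the barrier at the level that found the geometries? And what do other levels give on those same geometries?

A convention has to come before any energy: what follows is electronic energy at B3LYP-D3(BJ)/def2-SVP in the gas phase wherever nothing else is named, with each barrier counted from the separated molecules. The geometry's own level yields a 22.2 kcal/mol barrier in electronic energy above the separated molecules at B3LYP-D3(BJ)/def2-SVP in the gas phase.

What is left when the dispersion term is taken away? On the same geometries the calculation then gives a 29.7 kcal/mol barrier in electronic energy above the separated molecules at B3LYP/def2-SVP//B3LYP-D3(BJ)/def2-SVP in the gas phase. Next in line, with another name and another basis set, stands a 29.5 kcal/mol barrier in electronic energy above the separated molecules at M06-2X/def2-TZVP//B3LYP-D3(BJ)/def2-SVP in the gas phase. The remaining level returns a 30.0 kcal/mol barrier in electronic energy above the separated molecules at ωB97M-V/def2-TZVP//B3LYP-D3(BJ)/def2-SVP in the gas phase.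

How large is each difference against the geometry's own level, and in which direction? For the dispersion term, at B3LYP-D3(BJ)/def2-SVP, in electronic energy, the D3(BJ) dispersion term lowers the barrier, counted from the separated molecules, by 7.5 kcal/mol. Then, in electronic energy in the gas phase, the change from B3LYP-D3(BJ)/def2-SVP to M06-2X/def2-TZVP//B3LYP-D3(BJ)/def2-SVP raises the barrier, counted from the separated molecules, by 7.2 kcal/mol. Finally, in electronic energy in the gas phase, the change from B3LYP-D3(BJ)/def2-SVP to ωB97M-V/def2-TZVP//B3LYP-D3(BJ)/def2-SVP raises the barrier, counted from the separated molecules, by 7.7 kcal/mol.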